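Two bonds have to break in `CC[C@@]1(C(=O)OC)C[C@@H:7]2[CH:3]=[N:9][C@@:2]1(C)[N:6]=[N:8]2>>CC[C@@]1(C(=O)OC)C[CH:7]=[CH:3][N:9]=[C:2]1C.[N:8]#[N:6]`: C2-N6 and N8-C7. The step drawn here, read from left to right, is a retro-Diels-Alder loss of dinitrogen from the bicyclic adduct of an azine and an alkene.

In the reactant `CC[C@@]1(C(=O)OC)C[C@@H:7]2[CH:3]=[N:9][C@@:2]1(C)[N:6]=[N:8]2`, C2 and C7 are the two bridgeheads, and three bridges of two atoms each link them. One bridge is N6 and N8, joined by a drawn double bond. The second is N9 and C3, also joined by a drawn double bond. The third runs through a methylene group and the quaternary carbon that bears the ethyl and ester groups. C2 carries a methyl group as well, and C7 a hydrogen. Once C2-N6 and N8-C7 are gone, the atoms N6 and N8 are bonded to each other alone, and they leave as `N#N`. Nothing new joins atoms that were apart: the remaining changes lie in the ring that keeps N9 and C3. C7-C3 rises to a double bond, C3-N9 drops to a single bond, and C2-N9 rises to a double bond. What stays behind is `CC[C@@]1(C(=O)OC)CC=CN=C1C`, a six-membered ring with one nitrogen atom. The ethyl and ester groups stand on the same quaternary carbon as in the reactant.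

For the path itself, barriers are counted from the minimum at the reactant end of the path; unless something else is named they are given in electronic energy, in the gas phase, at B3LYP-D3(BJ)/def2-SVP. Throughout, bond orders are Wiberg bond orders in the IAO basis. The distances to watch are those from C2 to N6 and from C7 to N8. At 25% of the stretch of the path in which the bonds change the electronic energy at B3LYP-D3(BJ)/def2-SVP in the gas phase is 7.1 kcal/mol above the minimum at the reactant end of the path, with C2-N6 at 1.81 Å (bond order 0.58), N8-C7 at 1.82 Å (0.59).

Where does the transition state lie? The transition state comes at 26% of the stretch of the path in which the bonds change. How high is the climb to that saddle point? The calculation gives a barrier in electronic energy above the minimum at the reactant end of the path at B3LYP-D3(BJ)/def2-SVP in the gas phase that comes to 7.2 kcal/mol. Beside it stands a barrier in electronic energy above the minimum at the reactant end of the path at ωB97M-V/def2-TZVP//B3LYP-D3(BJ)/def2-SVP in the gas phase that comes to 10.6 kcal/mol.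

Do C2-N6 and N8-C7 change together or one after the other? Along the path N8-C7 and C2-N6 change together. Along the path the bonds change in one stage. How far along is each of the two bonds at the saddle point? N8-C7 and C2-N6 are about equally far along at the transition state. And what share of the change in bond order has been made there? The two breaking bonds have made 39% of their change in bond order at the transition state, on average: by that measure (under 40% early, over 60% late) it is early; where it lies on the way, in per cent of the stretch, is another measure. Where on the stretch does each bond reach the midpoint of its change? C2-N6 is half changed at 34% of the stretch of the path in which the bonds change, and N8-C7 is half changed at 34% of that stretch.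

Beyond the saddle point, N6 and N8 are the atoms to look at, each with its carbon partner. At 95% of the stretch of the path in which the bonds change the electronic energy at B3LYP-D3(BJ)/def2-SVP in the gas phase is 20.5 kcal/mol below the minimum at the reactant end of the path, with C2-N6 at 2.43 Å (bond order 0.06), N8-C7 at 2.53 Å (0.05). At 95% of that stretch the path is not yet at its end: the energy there lies 13.5 kcal/mol above the minimum at the product end of the path. The step has a reaction energy of -34.0 kcal/mol in electronic energy between the minima at the two ends of the path at B3LYP-D3(BJ)/def2-SVP in the gas phase.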